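Student: How far do the two bonds to the carbonyl carbon stretch on the way out of this ketone, and how high is the climb?

Tutor: Let us begin with the drawing and read it slowly: `Cl[C:9]1=[C:1](c2ccncc2)[C@@H:7]2CC[C@H:4]1[C:2]2=[O:6]>>[O+:6]#[C-:2].Cl[C:9]1=[CH:4]CC[CH:7]=[C:1]1c1ccncc1`.

The step drawn here, read from left to right, is a cheletropic loss of carbon monoxide from a cyclic ketone to a diene.

Look at the left side. C2 carries O6 through a double bond and forms a bridge between C4 and C7. C9 bears the chlorine, C1 bears the pyridine ring, and C9 and C1 share a double bond. Now look at the right side. The organic product is a six-membered ring with two double bonds, and carbon monoxide has left it. Two bonds must break, C4-C2 and C7-C2. In the product, C4-C9 and C1-C7 are drawn double, and C9-C1 is drawn single, while C2-O6 is drawn triple in the carbon monoxide.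

So what happens to the two breaking bonds? The starting ketone has C4-C2 measuring 1.55 Å at the reactant end of the path and C7-C2 measuring 1.54 Å. The saddle point shows 2.16 Å for C4-C2 and 2.05 Å for C7-C2 at the transition state.

How far has each bond travelled in electronic terms? Here, bond orders are Wiberg bond orders in the IAO basis and charges are IAO charges, at B3LYP-D3(BJ)/def2-SVP. In the calculation, C4-C2 has covered 61% of the way to its product bond order at the transition state, and C7-C2 has covered 54% of the way to its product bond order.

What about the bonds of the ring around them? The saddle point has a bond order of 1.39 for C4-C9, a bond order of 1.33 for C1-C7 and a bond order of 1.33 for C9-C1. The departing carbonyl group shows a bond order of 2.24 for C2-O6.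

What becomes of the charge on the departing carbon? C2 carries a charge of 0.40 e on C2 at the reactant end of the path and then a charge of 0.19 e on C2 at the transition state.

Where does this point lie between reactant and product, and does anything else interrupt the path? The saddle point is central, and the path has a single stage.

That leaves your question about the climb. For the energies, energies are given in electronic energy at ωB97M-V/def2-TZVP//B3LYP-D3(BJ)/def2-SVP in the gas phase and a barrier is counted from the minimum at the reactant end of the path, unless something else is named. The calculation gives a 37.7 kcal/mol barrier in electronic energy above the minimum at the reactant end of the path at ωB97M-V/def2-TZVP//B3LYP-D3(BJ)/def2-SVP in the gas phase.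

And where does the step end? As computed, it ends with a 6.9 kcal/mol reaction energy in electronic energy between the minima at the two ends of the path at ωB97M-V/def2-TZVP//B3LYP-D3(BJ)/def2-SVP in the gas phase.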